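Could you walk me through this step, bond by bond, and tell me how high its barrier is? `c1(C)c(/[CH:8]=[CH:1]/C(N2C(CCCC2)=O)=O)nc(C)c(n1)C.[CH:7]1C[CH:5]=[CH:4][CH:6]=1.c1ccccc1Nc1c(=O)c(=O)c1Nc1ccccc1>>n1c(C)c(C)nc(c1C)[C@@H:8]1[C@@H:1](C(=O)N2CCCCC2=O)[C@H:7]2[CH:6]=[CH:4][C@@H:5]1C2.O=c1c(c(c1=O)Nc1ccccc1)Nc1ccccc1`

Let's begin with what the drawing tells us, and look at what sits on each reacting atom. In the substrate, C8 and C1 are joined by a double bond. C8 carries a ring with two nitrogens and three methyl groups. That ring has six atoms. C1 carries a carbonyl group, and the nitrogen of this group bears a second carbonyl group and lies in a ring of its own. That ring also has six atoms. In the cyclopentadiene, C5 and C7 are the outer carbons of the diene, and each is bonded to the methylene carbon of the ring. The diphenylsquaramide is a ring of four atoms with two carbonyl groups and two phenylamino groups, and it has the same structure on both sides of the arrow.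

The reaction is a Diels-Alder reaction of an unsaturated carbonyl compound with a squaramide beside it.

Now compare the two sides. C8-C5 and C1-C7 form. C8-C1 drops to a single bond. In the former diene, C5-C4 and C6-C7 each drop to a single bond, and C4-C6 becomes a double bond.

That raises some questions. Are the two new bonds equally long at the saddle point? How much bonding does each one have there? And how do the bonds of the substrate and the diene look in that same picture? The neural network potential OrbMol v2 provided the geometries and energies. The potential approximates ωB97M-V/def2-TZVPD. Geometries and energies both include a correction from a small network taught on similar steps at the potential's target DFT level.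

Take the lengths. C8-C5 at the saddle, 2.04 Å, is shorter than C1-C7, 2.41 Å. For comparison, the product has C8-C5 at 1.57 Å at the product end and a C1-C7 distance of 1.57 Å at the end of the path.

Next come the bond orders, and here GFN2-xTB supplied the bond orders, of Wiberg's kind. The saddle point has a C8-C5 bond order of 0.41 at the transition state and a C1-C7 bond order of 0.22. In the substrate's former double bond, the calculation yields a C8-C1 bond order of 1.37. Around the cyclopentadiene ring, the same structure has a C5-C4 bond order of 1.40, a C4-C6 bond order of 1.40 and a C6-C7 bond order of 1.50.

That leaves your question about the energy. For what comes next, gas-phase electronic energy is meant, measured from the minimum at the start of the path; at the start of the path the molecules lie together as one complex. How high is the climb? The computation shows a barrier of 19.0 kcal/mol. And where does the step finish? The products lie at an energy change of -21.9 kcal/mol from one end of the path to the other, with the products together as one complex. The start is one located arrangement of the partners, in one conformer, which need not be the lowest. The drawing leaves out a hydrogen bond from a hydrogen on nitrogen of the diphenylsquaramide to a carbonyl oxygen (two bonds from C1), present at all three points. Not drawn is a hydrogen bond at all three points, from another hydrogen on nitrogen of the diphenylsquaramide to a carbonyl oxygen (two bonds from C1). The carbonyl group on the alkene lies under the diene (endo), and the other approach is not told here.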